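`Br[C:7]#[N+:2][O-:8].CC[CH:5]=[S:4]`

Two bonds have to be made, C7-S4 and O8-C5, and none has to be broken outright, in the step drawn as `Br[C:7]#[N+:2][O-:8].CC[CH:5]=[S:4]>>CC[C@H:5]1[O:8][N:2]=[C:7](Br)[S:4]1`. In `[O-:8][N+:2]#[C:7]Br` the bromine is bonded to C7, C7 is triply bonded to N2, and N2 is bonded to O8; the formal charges are positive on N2 and negative on O8. In `CC[CH:5]=[S:4]` C5 carries the ethyl group and one hydrogen and is doubly bonded to S4. Each molecule therefore offers two ends: C7 and O8 on the one side, S4 and C5 on the other, with N2 standing between C7 and O8 and gaining no new neighbour.

The product `CC[C@H:5]1[O:8][N:2]=[C:7](Br)[S:4]1` holds a ring of five atoms and carries no formal charge. Going round it from C5, one meets O8, N2, C7 and S4. S4-C5 drops to a single bond. C7-N2 is drawn triple on the left and double on the right, and O8-N2 is drawn single on both sides. In the product C7 has three neighbours, the bromine, N2 and S4, and C5 has four: the ethyl group, the hydrogen, O8 and S4. O8 and S4 each begin with one neighbour and end with two.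

The step drawn here, read from left to right, is a 1,3-dipolar cycloaddition of a nitrile oxide to a thiocarbonyl group.

The conventions for what comes now are these: the level is B3LYP-D3(BJ)/def2-SVP in the gas phase and the energies are given in electronic energy, unless something else is named; a barrier is counted from the complex of the two partners; the bond orders are of Wiberg's kind, in the IAO basis.

The atoms to watch along the path are the two pairs that must meet, C7 with S4 and O8 with C5. For these pairs, 3% into the stretch of the path in which the bonds change, the electronic energy at B3LYP-D3(BJ)/def2-SVP in the gas phase stands at 2.5 kcal/mol above the complex of the two partners; C7-S4 is 2.82 Å long (bond order 0.06), O8-C5 is 2.68 Å long (0.06).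

Where does the transition state lie? The transition state comes at 28% of the stretch of the path in which the bonds change. How far have the bond changes come there? Judged by how far the bond changes have come at the transition state, 19% on average (under 40% early, over 60% late), the transition state is early; the per cent of the stretch says where it lies on the way, which is another measure. How high is the climb? The calculation finds a 4.3 kcal/mol barrier in electronic energy above the complex of the two partners at B3LYP-D3(BJ)/def2-SVP in the gas phase. Beside it stands a 6.5 kcal/mol barrier in electronic energy above the complex of the two partners at ωB97M-V/def2-TZVP//B3LYP-D3(BJ)/def2-SVP in the gas phase. The path runs in one stage.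

Look again at C7-S4 and O8-C5. 74% into the stretch of the path in which the bonds change, the electronic energy at B3LYP-D3(BJ)/def2-SVP in the gas phase stands at 15.6 kcal/mol below the complex of the two partners; C7-S4 is 2.05 Å long (bond order 0.80), O8-C5 is 1.84 Å long (0.67). At 74% of that stretch the path is not yet at its end: the energy there lies 26.2 kcal/mol above the minimum at the product end of the path. The step has a reaction energy in electronic energy between the minima at the two ends of the path at B3LYP-D3(BJ)/def2-SVP in the gas phase that comes to -41.8 kcal/mol. For steps of this kind the more reliable ωB97M-V/def2-TZVP puts the reaction energy about 10 kcal/mol lower than B3LYP-D3(BJ)/def2-SVP does, which would make it about -52 kcal/mol for this step.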